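The bonds at stake in `C1CC(/[CH:7]=[CH:9]/[CH2:1][N:8]=[N+:4]=[N-:3])C1>>C1CC([C@H:7]([N:3]=[N+:4]=[N-:8])[CH:9]=[CH2:1])C1` join the labelled atoms N3, C7, N8 and C1. N3-C7 forms. N8-C1 breaks. The step drawn here, read from left to right, is a [3,3]-sigmatropic shift of an allylic azide (Winstein rearrangement). The reactant is an azide on a three-carbon allyl unit: C1 is a methylene carbon bonded to N8, C1 is joined to C9, and C9 is joined to C7 by a double bond drawn trans. C7 carries one hydrogen and a cyclobutyl ring of four carbons, attached through one ring carbon. The azide chain runs N8, N4, N3, with the positive formal charge on the central N4 and the negative one on the end atom N3. In the product the negative charge sits on N8, the free end of the chain, and N3 carries none. C9-C7 drops to a single bond and C1-C9 rises to a double bond, with C1 as a terminal methylene carbon. C7 bears four different groups in the product: hydrogen, the cyclobutyl ring, the azide and the vinyl group made up of C9 and C1. The product is drawn as one stereoisomer at that centre. The barriers told here are electronic energies, all at B3LYP-D3(BJ)/def2-SVP; the zero of every barrier is the reactant at its lowest located minimum; the structures are the gas-phase ones throughout, and a solvent model is laid on them in single-point calculations. For this step a barrier of 23.4 kcal/mol in the gas phase stands beside one of 22.4 kcal/mol in a conductor-like polarizable continuum model of toluene, and the shift is -1.0 kcal/mol. Across the 140 steps counted in this class, eight of ten shifts lie from -1.4 kcal/mol to -0.4 kcal/mol, around a median of -0.9 kcal/mol; this step is one of the counted; it lies within that span. As for a further step of this class, the barrier in the gas phase less 0.9 kcal/mol serves as the estimate of the one in the conductor-like model of toluene; the margin on that is 0.5 kcal/mol (so far does the span reach from its median); the margin tells how well the one medium's barrier can stand in for the other's, nothing on the continuum model's accuracy; with 0.5 kcal/mol of margin on 0.9 kcal/mol, eight cases of ten share the sign of the shift, while its size runs from -1.4 kcal/mol to -0.4 kcal/mol. This step's barrier by the rule is 23.4 kcal/mol less 0.9 kcal/mol, which is 22.5 kcal/mol; in the conductor-like model of toluene the calculation finds 22.4 kcal/mol, a distance of 0.1 kcal/mol, inside the margin; had nothing been taken off, 1.0 kcal/mol would lie between the two.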